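What could a forecaster see here, and what could it not? It had the drawing and the list of bonds that change, and it had no energy, no length and no charge from the calculation. The drawing is this: `C/[CH:9]=[CH:4]/CC#N.N#Cc1ccc([C:8](=[O:2])[O:6][OH:3])cc1>>C[C@H:9]1[C@H:4](CC#N)[O:3]1.N#Cc1ccc([C:8]([OH:2])=[O:6])cc1`. The step drawn here, read from left to right, is an epoxidation of an alkene by a peracid (the Prilezhaev reaction). Partner A is `C/[CH:9]=[CH:4]/CC#N`, which bears C4 and C9, and partner B is `N#Cc1ccc([C:8](=[O:2])[O:6][OH:3])cc1`, which bears O2, O3, H3, O6 and C8.

Start with what the structures settle. C9 bears the methyl group and C4 the cyanomethyl group. In partner B, a second cyano group stands on the aryl ring, opposite C8. O3 carries H3 and is joined to O6. One of the products holds a three-membered ring. C9-O3 and C4-O3 form, H3-O2 forms, and O3-H3 and O3-O6 break. O6-C8 rises to a double bond, while C8-O2 and C4-C9 each drop to a single bond.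

The structures settle nothing further, so the rest was reasoning. The forecaster reasoned that the cyano group of partner B should make O3 a better electrophile and lower the barrier. The forecaster reasoned that the cyano group of partner A should weaken the nucleophilicity of the double bond and cancel part of that gain. The forecaster expected O3-O6 to be partly stretched at the transition state, since most of its cleavage should come once the forming carbon-oxygen bonds take hold. The forecaster expected the proton transfer to trail the oxygen transfer, with O3-H3 modestly lengthened. The forecaster concluded that long forming bonds and a proton that had hardly moved would put the transition state early.

Each of those claims needs its own number. How far has O3-O6 stretched? The optimised structures have O3-O6 measuring 1.42 Å at the reactant end of the path and O3-O6 measuring 1.82 Å at the transition state. The forecast of 1.85 Å for O3-O6 is 0.03 Å longer than the calculated value and counts as a hit.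

And the bond that holds the proton? Here the calculation has O3-H3 measuring 0.99 Å at the reactant end of the path and O3-H3 measuring 1.01 Å at the transition state. The forecast of 1.05 Å for O3-H3 is 0.04 Å longer than the calculated value and counts as a hit. What of the proton's two neighbours? O3-H3 at the transition state, 1.01 Å, is shorter than H3-O2, 1.61 Å.

Where do the carbons stand? C4-O3 at the transition state, 2.04 Å, is shorter than C9-O3, 2.15 Å. The finished ring has C9-O3 measuring 1.45 Å at the product end of the path and C4-O3 measuring 1.43 Å.

Distances between unlike atoms are hard to compare, so a second measure is needed. By bond order is meant the Wiberg bond order in the IAO basis, by charge the IAO charge, at B3LYP-D3(BJ)/def2-SVP. How far has each bond come? O3-O6 has covered 46% of the way to its product bond order at the transition state, and C4-O3 has covered 34% of the way to its product bond order. C9-O3 has covered 29% of the way to its product bond order, and H3-O2 has covered 15% of the way to its product bond order. O3-H3 has covered 10% of the way to its product bond order. On average the several forming and breaking bonds stand at 27% of their change in bond order. The blind forecast that the transition state would be early holds: this is an early transition state.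

Is there an intermediate to look for, and in what sequence do the bonds move? The path runs in one stage, and along the path O3-O6 changes before O3-H3. Along the path H3-O2 and O3-H3 change together.

Which way does charge travel between the two molecules? Partner A has given up 0.34 e of charge at the transition state, and partner B has taken up 0.34 e of charge at the transition state. Within partner B, the calculation places -0.16 e on O6 at the reactant end of the path and -0.34 e on O6 at the transition state. The frontier orbitals speak to the same question: the gap from the HOMO of partner A to the LUMO of partner B at B3LYP-D3(BJ)/def2-SVP, 4.6 eV, is smaller than the gap from the HOMO of partner B to the LUMO of partner A at B3LYP-D3(BJ)/def2-SVP, 7.7 eV.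

Now the energies, and a convention has to be fixed for them: energies are given in enthalpy at ωB97M-V/def2-TZVP//B3LYP-D3(BJ)/def2-SVP in the gas phase and a barrier is counted from the complex of the two partners, unless something else is named. Which partner pays for reaching this geometry? The electronic distortion energy of partner B at B3LYP-D3(BJ)/def2-SVP in the gas phase, 26.3 kcal/mol, is larger than that of partner A, 2.0 kcal/mol. Against that stands an electronic interaction energy of -17.8 kcal/mol between the two distorted partners at the transition state at B3LYP-D3(BJ)/def2-SVP in the gas phase.

What does the whole step release? The two ends of the path are separated by a -57.9 kcal/mol reaction energy at ωB97M-V/def2-TZVP//B3LYP-D3(BJ)/def2-SVP in the gas phase, in enthalpy, between the minima at the two ends of the path.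

How high is the climb on the way there? A first figure is a barrier of 10.6 kcal/mol at B3LYP-D3(BJ)/def2-SVP in the gas phase, in electronic energy, above the separated molecules. The figure to judge is a barrier of 24.0 kcal/mol at ωB97M-V/def2-TZVP//B3LYP-D3(BJ)/def2-SVP in the gas phase, in enthalpy, above the complex of the two partners. The blind forecast of 15.0 kcal/mol for the barrier in enthalpy above the complex of the two partners at ωB97M-V/def2-TZVP//B3LYP-D3(BJ)/def2-SVP in the gas phase lies 9.0 kcal/mol under the calculated value.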